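Look at the groups on the reacting atoms in `COC(=O)[C:6]#[N+:9][N-:1]C.[CH2:8]=[CH2:7]>>COC(=O)[C:6]1=[N:9][N:1](C)[CH2:7][CH2:8]1`. C6 carries an ester group and N1 carries a methyl group, with N9 bonded to both of them. N1 bears the formal negative charge and N9 the formal positive charge. The partner is ethylene, so C7 and C8 carry hydrogens and nothing else. What has to change? C6-C8 forms and N1-C7 forms. C6-N9 drops to a double bond, and C8-C7 drops to a single bond. The product has a five-membered ring.

As drawn, from left to right, this step is a 1,3-dipolar cycloaddition of a nitrile imine to an alkene.

What would you estimate from these structures alone? One would expect a linear, high-energy dipole here. The forecaster reasoned that the step would require little distortion beyond bending the dipole. It judged that the barrier should lie below that of a more stabilized dipole. The forecaster expected a strongly negative reaction energy. It reasoned that two pi bonds would be traded for two strong sigma bonds. The forecaster reasoned that the dipole would lose its charge-separated character, and that this would bring a large stabilization.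

Now to the calculation. So that we agree on terms, unless the sentence names something else, read every energy as electronic energy at ωB97M-V/def2-TZVP on geometries from B3LYP-D3(BJ)/def2-SVP in the gas phase and every barrier as measured from the separated molecules. How high is the saddle point? The calculation gives a barrier of 6.4 kcal/mol above the separated molecules, in electronic energy at ωB97M-V/def2-TZVP//B3LYP-D3(BJ)/def2-SVP in the gas phase. The blind forecast of 9.0 kcal/mol for the barrier in electronic energy above the separated molecules at ωB97M-V/def2-TZVP//B3LYP-D3(BJ)/def2-SVP in the gas phase proved 2.6 kcal/mol too high.

What happens as you move through the kinds of energy? First comes a barrier of 7.8 kcal/mol above the separated molecules, in electronic energy with zero-point energy at ωB97M-V/def2-TZVP//B3LYP-D3(BJ)/def2-SVP in the gas phase. Next you meet a barrier of 7.0 kcal/mol above the separated molecules, in enthalpy at ωB97M-V/def2-TZVP//B3LYP-D3(BJ)/def2-SVP in the gas phase. Then you reach a barrier of 18.8 kcal/mol above the separated molecules, in free energy (harmonic, 1 atm) at ωB97M-V/def2-TZVP//B3LYP-D3(BJ)/def2-SVP in the gas phase.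

You can also treat the soft vibrations differently. The treatment of low modes after Grimme gives each vibration an entropy between that of a harmonic oscillator and that of a free rotor, closer to the rotor the softer the vibration, while zero-point energy and enthalpy stay harmonic. That treatment yields a barrier of 18.8 kcal/mol above the separated molecules, in free energy (low modes after Grimme, 1 atm) at ωB97M-V/def2-TZVP//B3LYP-D3(BJ)/def2-SVP in the gas phase.

Now switch the standard state. The harmonic treatment comes to a barrier of 16.9 kcal/mol above the separated molecules, in free energy (harmonic, 1 M) at ωB97M-V/def2-TZVP//B3LYP-D3(BJ)/def2-SVP in the gas phase. The Grimme treatment comes to a barrier of 16.9 kcal/mol above the separated molecules, in free energy (low modes after Grimme, 1 M) at ωB97M-V/def2-TZVP//B3LYP-D3(BJ)/def2-SVP in the gas phase.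

From where do you count? So far every barrier has started at the separated molecules. Start at the complex of the two partners and you find a barrier of 8.6 kcal/mol above the complex of the two partners, in electronic energy at ωB97M-V/def2-TZVP//B3LYP-D3(BJ)/def2-SVP in the gas phase. In free energy, that same start gives a barrier of 13.1 kcal/mol above the complex of the two partners, in free energy (harmonic, 1 atm) at ωB97M-V/def2-TZVP//B3LYP-D3(BJ)/def2-SVP in the gas phase. Keep both zeros in view. How far apart do they lie? Counted from the complex of the two partners the barrier in electronic energy at B3LYP-D3(BJ)/def2-SVP in the gas phase is 4.2 kcal/mol higher than counted from the separated molecules. Keep basis-set superposition in mind: with a double-zeta basis, partners that sit close use each other's basis functions, so the complex and the saddle point both come out a few kcal/mol too low relative to the separated molecules.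

Where does the step lead? The path ends with a reaction energy of -69.9 kcal/mol between the minima at the two ends of the path, in electronic energy at ωB97M-V/def2-TZVP//B3LYP-D3(BJ)/def2-SVP in the gas phase. The smaller basis shows a reaction energy of -64.6 kcal/mol between the minima at the two ends of the path, in electronic energy at B3LYP-D3(BJ)/def2-SVP in the gas phase. The two sides show a reaction energy of -73.2 kcal/mol between the separate, relaxed molecules of the two sides, in electronic energy at ωB97M-V/def2-TZVP//B3LYP-D3(BJ)/def2-SVP in the gas phase. The blind forecast of -55.0 kcal/mol for the reaction energy in electronic energy between the separate, relaxed molecules of the two sides at ωB97M-V/def2-TZVP//B3LYP-D3(BJ)/def2-SVP in the gas phase proved 18.2 kcal/mol too high.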